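Two bonds at silicon are at stake in `C/[C:1](=[CH:9]/[C:2](c1ncco1)=[O:4])[O:6][SiH:8](C)C>>C[C:1](/[CH:9]=[C:2](/c1ncco1)[O:4][SiH:8](C)C)=[O:6]`: O4-Si8 forms and O6-Si8 breaks. Between the two oxygens, the drawn bonds of the chain change as well: C1-O6 rises to a double bond, C9-C1 drops to a single bond, C2-C9 rises to a double bond and O4-C2 drops to a single bond. The methyl group stays on C1 and the oxazole ring stays on C2. As drawn, from left to right, this step is a 1,5-shift of a silyl group between the two oxygens of a silyl enol ether of a 1,3-dicarbonyl compound.

What does the passage of silicon from O6 to O4 cost, and how far does that number differ from level to level? The saddle point and the minima on both sides were optimised at B3LYP-D3(BJ)/def2-SVP; every further level is a single point on those structures. What follows is electronic energy at B3LYP-D3(BJ)/def2-SVP in the gas phase wherever nothing else is named, with each barrier counted from the reactant at its lowest located minimum. For the passage of silicon, the calculation finds a barrier of 8.0 kcal/mol in electronic energy above the reactant at its lowest located minimum at B3LYP-D3(BJ)/def2-SVP in the gas phase. The two sides of the step come with a reaction energy of 0.4 kcal/mol in electronic energy between the separate, relaxed molecules of the two sides at B3LYP-D3(BJ)/def2-SVP in the gas phase.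

What does B3LYP/def2-SVP give for the step? Its result is a barrier of 8.0 kcal/mol in electronic energy above the reactant at its lowest located minimum at B3LYP/def2-SVP//B3LYP-D3(BJ)/def2-SVP in the gas phase. Beside that stands a reaction energy of 0.7 kcal/mol in electronic energy between the separate, relaxed molecules of the two sides at B3LYP/def2-SVP//B3LYP-D3(BJ)/def2-SVP in the gas phase. Going from B3LYP-D3(BJ)/def2-SVP to B3LYP/def2-SVP//B3LYP-D3(BJ)/def2-SVP, in electronic energy in the gas phase, moves the barrier, counted from the reactant at its lowest located minimum, by 0.0 kcal/mol, which counts as about the same.

The next question concerns another basis set: what comes out at B3LYP/6-31G(d)? The saddle point now stands at a barrier of 7.5 kcal/mol in electronic energy above the reactant at its lowest located minimum at B3LYP/6-31G(d)//B3LYP-D3(BJ)/def2-SVP in the gas phase. The two sides come with a reaction energy of 0.7 kcal/mol in electronic energy between the separate, relaxed molecules of the two sides at B3LYP/6-31G(d)//B3LYP-D3(BJ)/def2-SVP in the gas phase. Going from B3LYP-D3(BJ)/def2-SVP to B3LYP/6-31G(d)//B3LYP-D3(BJ)/def2-SVP, in electronic energy in the gas phase, moves the barrier, counted from the reactant at its lowest located minimum, by 0.5 kcal/mol, which counts as about the same.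

How high is the saddle point at B3LYP-D3(BJ)/def2-TZVP? The computed result is a barrier of 8.8 kcal/mol in electronic energy above the reactant at its lowest located minimum at B3LYP-D3(BJ)/def2-TZVP//B3LYP-D3(BJ)/def2-SVP in the gas phase. For the two sides there is a reaction energy of 0.3 kcal/mol in electronic energy between the separate, relaxed molecules of the two sides at B3LYP-D3(BJ)/def2-TZVP//B3LYP-D3(BJ)/def2-SVP in the gas phase. Going from B3LYP-D3(BJ)/def2-SVP to B3LYP-D3(BJ)/def2-TZVP//B3LYP-D3(BJ)/def2-SVP, in electronic energy in the gas phase, moves the barrier, counted from the reactant at its lowest located minimum, by 0.7 kcal/mol, which counts as about the same.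

Two levels with other functionals remain. What does ωB97X-D/def2-SVP give? The passage of silicon comes out as a barrier of 8.5 kcal/mol in electronic energy above the reactant at its lowest located minimum at ωB97X-D/def2-SVP//B3LYP-D3(BJ)/def2-SVP in the gas phase. The two sides come with a reaction energy of 0.4 kcal/mol in electronic energy between the separate, relaxed molecules of the two sides at ωB97X-D/def2-SVP//B3LYP-D3(BJ)/def2-SVP in the gas phase. Going from B3LYP-D3(BJ)/def2-SVP to ωB97X-D/def2-SVP//B3LYP-D3(BJ)/def2-SVP, in electronic energy in the gas phase, moves the barrier, counted from the reactant at its lowest located minimum, by 0.5 kcal/mol, which counts as about the same.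

And ωB97M-V/def2-TZVP, the last level to ask about? Here the step has a barrier of 7.9 kcal/mol in electronic energy above the reactant at its lowest located minimum at ωB97M-V/def2-TZVP//B3LYP-D3(BJ)/def2-SVP in the gas phase. Its two sides come with a reaction energy of 0.3 kcal/mol in electronic energy between the separate, relaxed molecules of the two sides at ωB97M-V/def2-TZVP//B3LYP-D3(BJ)/def2-SVP in the gas phase. Going from B3LYP-D3(BJ)/def2-SVP to ωB97M-V/def2-TZVP//B3LYP-D3(BJ)/def2-SVP, in electronic energy in the gas phase, moves the barrier, counted from the reactant at its lowest located minimum, by 0.1 kcal/mol, which counts as about the same.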